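What barrier does the step `[O-][S@@+]1c2ccccc2SN1[CH:2](c1ccccc1)c1ccccc1.c12c(C([N:7](C2=O)[O:6])=O)cccc1>>[O-][S@@+]1c2ccccc2SN1[C:2](c1ccccc1)c1ccccc1.C1(=O)c2c(C(=O)[N:7]1[OH:6])cccc2` have, and how long are H2-O6 and C2-H2 at its transition state?

The forecaster judged the oxygen radical to be electrophilic, so the transition state should carry some polar character. The drawing shows a hydrogen atom transfer to the phthalimide N-oxyl radical. The forecaster saw the drawings, the changing bonds, the method and what was asked, and no number. In the reactant C2 carries H2, two phenyl rings and the ring nitrogen, and O6 is the radical oxygen on N7. In the product the former H2 is bonded to O6. C2-H2 breaks and H2-O6 forms.

The forecaster reasoned that the radical formed at C2 could delocalise into both phenyl rings, though the rings would stop short of being coplanar. It thought the nitrogen lone pair could also help, with its donation weakened by the two sulfur atoms bonded to that nitrogen. The forecaster concluded that C2-H2 should be clearly weaker than the oxygen-hydrogen bond formed in the hydroxy imide. It argued that this driving force should keep the barrier down and make the transition state slightly early. Against this, the forecaster reasoned that the electron-withdrawing sulfur ring would weaken the polar match with the oxyl radical. It also expected the phenyl rings to align only partly at the transition state, which would add to the barrier. The forecaster assumed that an early transition state should leave C2-H2 only moderately stretched. It expected H2-O6 to be somewhat longer.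

Now the calculation. The zero is the partners' complex, with gas-phase electronic energy. OrbMol v2 (a neural network potential) yielded the energies and structures. The potential was trained to match ωB97M-V with def2-TZVPD. A small network trained on related steps at the potential's target DFT level corrected the electronic energies.

For this step the calculation gives an activation barrier of 18.1 kcal/mol, and the blind guess of 11.0 kcal/mol for the barrier proved 7.1 kcal/mol too low. The step as drawn comes with an energy of reaction of -2.5 kcal/mol between the minima at either end, the products staying together as one complex. The barrier counts from one conformer and arrangement of the partners, and a lower one may exist.

The computed structures give N7-O6 measuring 1.25 Å at the reactant end of the path, N7-O6 at 1.32 Å at the saddle and N7-O6 at 1.37 Å at the path's end.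

Now the bond to oxygen. The optimised saddle point shows H2-O6 of length 1.29 Å at the saddle, and the forecast of 1.27 Å for H2-O6 ended up 0.02 Å too short. Set beside it is H2-O6 at 0.97 Å at the path's end.

The carbon side of the transfer comes next, with C2-H2 measuring 1.10 Å at the reactant end and C2-H2 at 1.29 Å in the transition state. The guess of 1.26 Å for C2-H2 turned out 0.03 Å too short. Electronic energies contain no zero-point energy, and a hydrogen moves in this step.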